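Begin with the drawing, and take nothing else for granted yet. In `CCOc1ccc[c:2]([N+:1]#[C-:9])c1` the ring carbon C2 carries N1, and N1 is joined by a triple bond to the terminal carbon C9. The drawing puts a formal positive charge on N1 and a formal negative charge on C9. An ethoxy group sits on the ring, meta to C2, with its oxygen bonded directly to a ring carbon. Both ring neighbours of C2 carry hydrogen. The ring is a benzene ring of six carbon atoms, and both sides of the arrow show it.

Now the other side. In `CCOc1ccc[c:2]([C:9]#[N:1])c1` C2 carries C9, C9 is joined by a triple bond to N1, and the formal charges are gone. The ethoxy group keeps its place on the ring. N1 and C9 remain joined to each other in both drawings, so the group on C2 has swapped the atom through which it is attached. Two changes are needed: C2-C9 forms and C2-N1 breaks.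

The step drawn here, read from left to right, is a rearrangement of an isocyanide to a nitrile.

The drawings give the two ends of the path and nothing between them. So the open questions have to be put plainly. How high is the summit between the two ends? Where on the path does the transition state lie? In how many stages do the bonds change? And how does the energy of the product end compare with that of the reactant end?

Any height needs its terms stated. What follows is electronic energy at B3LYP-D3(BJ)/def2-SVP in the gas phase wherever nothing else is named, with each barrier counted from the minimum at the reactant end of the path. Any statement on a bond needs its measure too. By bond order is meant the Wiberg bond order in the IAO basis.

What has to be inspected along the path are two distances from the ring carbon C2, one to C9 and one to N1, each with its energy beside it. In the calculation, 51% into the stretch of the path in which the bonds change, the electronic energy at B3LYP-D3(BJ)/def2-SVP in the gas phase stands at 40.3 kcal/mol above the minimum at the reactant end of the path; C2-C9 is 1.73 Å long (bond order 0.51), C2-N1 is 1.64 Å long (0.63).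

Is that point the summit? A careful reader has to ask where the saddle point stands on the same scale. The transition state lies at 63% of the stretch of the path in which the bonds change. How is that position to be judged? Judged by how far the bond changes have come, the transition state is late.

How high is that summit, then? The climb comes out as a 42.1 kcal/mol barrier in electronic energy above the minimum at the reactant end of the path at B3LYP-D3(BJ)/def2-SVP in the gas phase. A sceptic asks for a second level at once. The same saddle point carries a 37.1 kcal/mol barrier in electronic energy above the minimum at the reactant end of the path at ωB97M-V/def2-TZVP//B3LYP-D3(BJ)/def2-SVP in the gas phase.

How many stages does the path contain? Along the path the bonds change in one stage.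

Beyond the saddle point the same pair of distances deserves a second look, C2 to C9 and C2 to N1. Computed here, 74% into the stretch of the path in which the bonds change, the electronic energy at B3LYP-D3(BJ)/def2-SVP in the gas phase stands at 40.1 kcal/mol above the minimum at the reactant end of the path; C2-C9 is 1.58 Å long (bond order 0.81), C2-N1 is 1.93 Å long (0.28). The point at 74% of that stretch is not the path's end: its energy stands 59.4 kcal/mol above the minimum at the product end of the path. The step as a whole carries a -19.3 kcal/mol reaction energy in electronic energy between the minima at the two ends of the path at B3LYP-D3(BJ)/def2-SVP in the gas phase.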